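Notes to self: what "the barrier" means for one saddle point. The step as drawn: `CC(=O)c1ccc(/[CH:6]=[CH:2]\[O:1][CH2:9][CH:3]=[CH2:8])cc1>>CC(=O)c1ccc([C@@H:6]([CH2:8][CH:3]=[CH2:9])[CH:2]=[O:1])cc1`. In the reactant, C6 carries a benzene ring with an acetyl group para to it, and C6 is double-bonded to C2. C2 sits on O1, and O1 holds the allyl chain C9, C3, C8, with C8 as its methylene end. Reading across, C6-C8 forms and O1-C9 breaks. C2-O1 rises to a double bond and C6-C2 drops to a single bond. C3-C8 drops to a single bond and C9-C3 rises to a double bond. The product is an aldehyde, and C6 now carries the aryl ring, the aldehyde carbon C2 and the allyl chain through C8. At the transition state the reacting atoms form a ring of six atoms, in a boat.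

The step drawn here, read from left to right, is a Claisen-type [3,3]-sigmatropic rearrangement of an allyl vinyl or allyl aryl ether, sulfide or amine.

The forecaster reasoned that trading a carbon-oxygen single bond and a carbon-carbon double bond for a carbon-carbon single bond and a stronger carbon-oxygen double bond should make the step clearly downhill. It reasoned that the aryl ring would lose its conjugation with the vinyl ether double bond once C6 turned tetrahedral, and that the acetyl group should make that loss a little larger. The forecaster expected a moderately downhill step. The forecaster expected the aryl group on C6 to lower the barrier somewhat by delocalizing partial radical or charge character at the terminal carbons. It also expected the boat to cost something against the chair through eclipsing and a poor approach of the two bond-forming ends. The forecaster judged that the geometry at C6-C2 would make that penalty a little smaller but leave it present.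

Now the convention for these notes: unless something else is named, barriers are counted from the reactant at its lowest located minimum and given in electronic energy, in the gas phase, at ωB97M-V/def2-TZVP//B3LYP-D3(BJ)/def2-SVP. For this saddle point the calculation gives a 35.6 kcal/mol barrier above the reactant at its lowest located minimum, in electronic energy at ωB97M-V/def2-TZVP//B3LYP-D3(BJ)/def2-SVP in the gas phase. The blind forecast of 31.0 kcal/mol for the barrier in electronic energy above the reactant at its lowest located minimum at ωB97M-V/def2-TZVP//B3LYP-D3(BJ)/def2-SVP in the gas phase came out 4.6 kcal/mol too low.

Next, the kinds of energy, one rung at a time. The first rung is a 34.0 kcal/mol barrier above the reactant at its lowest located minimum, in electronic energy with zero-point energy at ωB97M-V/def2-TZVP//B3LYP-D3(BJ)/def2-SVP in the gas phase. Then comes a 33.6 kcal/mol barrier above the reactant at its lowest located minimum, in enthalpy at ωB97M-V/def2-TZVP//B3LYP-D3(BJ)/def2-SVP in the gas phase.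

The free energy of activation is the free energy of the saddle point minus that of the reactant, the quantity that goes into a rate.

The harmonic treatment gives a 35.6 kcal/mol barrier above the reactant at its lowest located minimum, in free energy (harmonic, 1 atm) at ωB97M-V/def2-TZVP//B3LYP-D3(BJ)/def2-SVP in the gas phase. The other standard state gives a 35.6 kcal/mol barrier above the reactant at its lowest located minimum, in free energy (harmonic, 1 M) at ωB97M-V/def2-TZVP//B3LYP-D3(BJ)/def2-SVP in the gas phase. With the low modes treated after Grimme, the calculation has a 34.9 kcal/mol barrier above the reactant at its lowest located minimum, in free energy (low modes after Grimme, 1 atm) at ωB97M-V/def2-TZVP//B3LYP-D3(BJ)/def2-SVP in the gas phase. The same treatment on the other standard state gives a 34.9 kcal/mol barrier above the reactant at its lowest located minimum, in free energy (low modes after Grimme, 1 M) at ωB97M-V/def2-TZVP//B3LYP-D3(BJ)/def2-SVP in the gas phase.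

How far does the number move when only the level is swapped? Keeping the structures of the saddle point and of the minima on both sides as B3LYP-D3(BJ)/def2-SVP gave them, the barrier in electronic energy above the reactant at its lowest located minimum in the gas phase is 28.6 kcal/mol at B3LYP-D3(BJ)/def2-SVP, 36.8 kcal/mol at M06-2X/def2-TZVP, 32.8 kcal/mol at PBE0-D3(BJ)/def2-SVP, 31.6 kcal/mol at PBE0-D3(BJ)/def2-TZVP and 35.6 kcal/mol at ωB97M-V/def2-TZVP. Set against B3LYP-D3(BJ)/def2-SVP, M06-2X/def2-TZVP//B3LYP-D3(BJ)/def2-SVP raises the barrier, counted from the reactant at its lowest located minimum, by 8.2 kcal/mol; both barriers are in electronic energy in the gas phase. Next, set against B3LYP-D3(BJ)/def2-SVP, PBE0-D3(BJ)/def2-SVP//B3LYP-D3(BJ)/def2-SVP raises the barrier, counted from the reactant at its lowest located minimum, by 4.2 kcal/mol; both barriers are in electronic energy in the gas phase. And finally, set against B3LYP-D3(BJ)/def2-SVP, PBE0-D3(BJ)/def2-TZVP//B3LYP-D3(BJ)/def2-SVP raises the barrier, counted from the reactant at its lowest located minimum, by 3.0 kcal/mol; both barriers are in electronic energy in the gas phase.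

Where the step leads is the remaining question. The step comes with a reaction energy that comes to -14.9 kcal/mol between the minima at the two ends of the path, in electronic energy at B3LYP-D3(BJ)/def2-SVP in the gas phase. It also has a reaction energy that comes to -17.1 kcal/mol between the minima at the two ends of the path, in electronic energy at ωB97M-V/def2-TZVP//B3LYP-D3(BJ)/def2-SVP in the gas phase. The calculation also reports a reaction energy that comes to -15.9 kcal/mol between the reactant and the product, each at its lowest located minimum, in electronic energy at ωB97M-V/def2-TZVP//B3LYP-D3(BJ)/def2-SVP in the gas phase. The blind forecast of -14.0 kcal/mol for the reaction energy in electronic energy between the reactant and the product, each at its lowest located minimum at ωB97M-V/def2-TZVP//B3LYP-D3(BJ)/def2-SVP in the gas phase came out 1.9 kcal/mol too high, which counts as a hit.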